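`CN1[CH2:1][CH:2]=[C:9](c2cccc(C#N)c2)[CH2:3]1`

The new bond H1-H3 has to form, H1-C1 has to break and C3-H3 has to break, and the drawing shows all three: `CN1[CH2:1][CH:2]=[C:9](c2cccc(C#N)c2)[CH2:3]1>>Cn1[cH:1][cH:2][c:9](-c2cccc(C#N)c2)[cH:3]1.[H][H]`. The step drawn here, read from left to right, is a loss of dihydrogen from a five-membered ring (a 1,4-elimination across the ring).

The reactant is a ring of five atoms: one nitrogen and four carbons. The nitrogen carries a methyl group and stands between C1 and C3. Each of those two carbons is a methylene carbon with two hydrogens: H1 is one of the pair on C1, and H3 is one of the pair on C3. The ring's one double bond is C2-C9. C2 bears a single hydrogen and is bonded to C1. C9 bears the aryl substituent and is bonded to C3. That substituent is a benzene ring with a cyano group meta to the link. The bonds of the aryl group and of the methyl group stay as drawn on both sides of the reaction.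

H1-C1 breaks and C3-H3 breaks, one hydrogen going from each of the two carbons flanking the nitrogen. The new bond H1-H3 joins those two hydrogens into the second product, a molecule of dihydrogen. C1-C2 rises to a double bond, C9-C3 rises to a double bond, and C2-C9 drops to a single bond. The ring product is a pyrrole with two double bonds in its ring, and C1 and C3 now bear one hydrogen each.

Gas phase, electronic energies, barriers from the reactant at its lowest located minimum; the geometries come from B3LYP-D3(BJ)/def2-SVP. The barrier of this step: 47.1 kcal/mol at B3LYP/def2-SVP; 45.6 kcal/mol at B3LYP-D3(BJ)/def2-SVP; the move, -1.5 kcal/mol. That move has a median of -1.5 kcal/mol in its class (149 steps computed alike) and runs from -2.1 kcal/mol to -0.9 kcal/mol in eight of ten: this step lies inside that span. For a next step of this class computed alike: add the class's median to the barrier at B3LYP/def2-SVP and allow for 0.6 kcal/mol: so near the sum came to the barrier at B3LYP-D3(BJ)/def2-SVP in eight of ten or more of these steps. For this step too the sum came within the allowance: 45.6 kcal/mol, 0.0 kcal/mol from its barrier at B3LYP-D3(BJ)/def2-SVP.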